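`COC(=O)[C:1]1=[C:8](C)[CH2:3][S@:9](=O)[O:2][CH2:5]1>>COC(=O)[C:1]([C:8](C)=[CH2:3])=[CH2:5].O=[S:9]=[O:2]`

`C[C:8]1=[C:1](c2ccccc2F)[CH2:5][O:2][S@:9](=O)[CH2:3]1>>C[C:8]([C:1](c1ccccc1F)=[CH2:5])=[CH2:3].O=[S:9]=[O:2]`

Each of the two reactions drawn here, read from left to right, is a retro-hetero-Diels-Alder loss of sulfur dioxide from a sultine to a diene.

The single change between the two structures is the group on C1. In the methoxycarbonyl member this is a methyl ester bonded to C1 through its carbonyl carbon; in the 2-fluorophenyl member it is a benzene ring bonded to C1 through one ring carbon, with fluorine on the neighbouring ring carbon. Each reactant is a six-membered ring running from C1 through C8, C3, S9, O2 and C5 back to C1. C1 and C8 share the ring's carbon-carbon double bond, and C8 bears a methyl group. C3 and C5 are methylene carbons: C3 links C8 to the sulfur atom S9, and C5 links C1 to the ring oxygen O2. S9 is singly bonded to O2 and carries a second oxygen, outside the ring, by a double bond.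

In each reaction two bonds break, C3-S9 and C5-O2, and no bond forms between atoms that were apart. C3-C8 rises to a double bond, C1-C5 rises to a double bond, C8-C1 drops to a single bond, and O2-S9 rises to a double bond. The changed group thus stands on C1, where no bond breaks, next to C5, an end of the breaking C5-O2 bond. The products are sulfur dioxide, holding S9, O2 and the outer oxygen, and a diene with the carbon chain C5, C1, C8, C3, which bears the methyl group on C8 and the changed group on C1.

Gaps of 1.0 kcal/mol or less are left uncalled; the kind of energy and the level stay the same throughout: electronic energy, at B3LYP-D3(BJ)/def2-SVP; both members' barriers are counted from the reactant at its lowest located minimum; both media use one set of geometries, optimised in the gas phase. The members are compared by their exo transition states, and the endo ones are left out.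

The barriers in the gas phase are 18.9 kcal/mol for the methoxycarbonyl member and 20.8 kcal/mol for the 2-fluorophenyl member, a gap of 1.9 kcal/mol with the methoxycarbonyl member as the lower.

In a conductor-like polarizable continuum model of toluene one finds a barrier of 19.5 kcal/mol for the methoxycarbonyl member and of 20.9 kcal/mol for the 2-fluorophenyl member; the gap is 1.4 kcal/mol, and the lower barrier is the methoxycarbonyl member's.

The methoxycarbonyl member's barrier moves by +0.6 kcal/mol from the gas phase to the conductor-like model of toluene, the 2-fluorophenyl member's by +0.1 kcal/mol; the gap, the 2-fluorophenyl member's barrier less the methoxycarbonyl member's, goes from +1.9 kcal/mol to +1.4 kcal/mol: a move of 0.5 kcal/mol.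

With 289 pairs of 249 reactions of this class counted, a single barrier moves by a median of 0.3 kcal/mol, the gap of a pair by a median of 0.2 kcal/mol, signs left aside; eight of ten gaps stay within 0.5 kcal/mol; the order that is called in the gas phase, in 148 pairs, stands in the conductor-like model of toluene in 138, is turned round in none and is too close to call in 10; this pair is one of those counted.

With a further pair of the class in view, the gap in the conductor-like model of toluene is estimated as the gap in the gas phase, plus or minus 0.5 kcal/mol in eight cases of ten; the barriers themselves move somewhat further: 0.3 kcal/mol in the median against 0.2 kcal/mol, less than twice as far; these numbers leave aside how near the continuum model comes to the truth.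

This pair's gap moves by 0.5 kcal/mol, within the allowance of 0.5 kcal/mol; and the order stands: the lower barrier is the methoxycarbonyl member's in the gas phase and in the conductor-like model of toluene.

How often such an estimate holds was counted on some computed cases of the class; for further cases it may hold less often.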